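A: In `COC(=O)C[N+:7]([B-:8](F)(F)[CH2:1][CH:9]=[CH2:4])=[CH2:2]>>COC(=O)C[N:7]([B:8](F)F)[CH2:2][CH2:4][CH:9]=[CH2:1]` the bond C4-C2 forms and C1-B8 breaks, in the same step. Read off the drawing, C9-C1 rises to a double bond, and C4-C9 and N7-C2 each drop to a single bond.

B: Which atoms make up the ring at the saddle point?

A: C1, C9, C4, C2, N7 and B8, a ring of six atoms, with a chair in each of the two members.

B: Two members?

A: The reactant above is `[CH2:4]=[CH:9][CH2:1][B-:8](F)(F)[N+:7](=[CH2:2])CC(=O)OC`, with a (methoxycarbonyl)methyl group on N7. The partner is `C=CC[B-](F)(F)[N+](=C)C(C)C`, with an isopropyl group on that atom. Everything else is as drawn before.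

B: Then the varied group stands next to the reacting atoms C2 and B8, on N7, an atom that keeps both of its links to them. C2 gains a bond and B8 loses one. Does the group touch the barrier? And does it reach C4-C2, C1-B8, or both?

A: Take the energy now: here the level is ωB97M-V/def2-TZVP//B3LYP-D3(BJ)/def2-SVP in the gas phase, energies are told in electronic energy and a barrier is measured from the reactant at its lowest located minimum, save where something else is named. In the calculation, going from the (methoxycarbonyl)methyl member to the isopropyl member raises the barrier in electronic energy above the reactant at its lowest located minimum at ωB97M-V/def2-TZVP//B3LYP-D3(BJ)/def2-SVP in the gas phase by 3.3 kcal/mol, from 7.1 kcal/mol to 10.4 kcal/mol.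

B: C2 is the carbon bonded to N7 that takes on a new partner. How does C4-C2 look at the saddle point?

A: In the optimised structures, C4-C2 at the transition state of the isopropyl member, 2.07 Å, is shorter than that bond at the transition state of the (methoxycarbonyl)methyl member, 2.12 Å.

B: And on the boron side of N7, what about C1-B8?

A: There, C1-B8 at the transition state of the isopropyl member, 1.83 Å, is longer than that bond at the transition state of the (methoxycarbonyl)methyl member, 1.79 Å.

B: How far has each of those bonds come in electronic terms?

A: By bond order is meant the Wiberg bond order in the IAO basis, at B3LYP-D3(BJ)/def2-SVP. On that measure, C4-C2 has made 40% of its change in bond order at the transition state of the (methoxycarbonyl)methyl member, and C4-C2 has made 45% of its change in bond order at the transition state of the isopropyl member. For the breaking bond, the share of its change in bond order that C1-B8 has made at the transition state of the isopropyl member, 33%, is larger than that at the transition state of the (methoxycarbonyl)methyl member, 27%.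

B: Where on the path do the two saddle points sit?

A: The transition state is early in both members.

B: And where does the step end?

A: At the product, the reaction energy in electronic energy between the reactant and the product, each at its lowest located minimum at ωB97M-V/def2-TZVP//B3LYP-D3(BJ)/def2-SVP in the gas phase for the (methoxycarbonyl)methyl member, -27.0 kcal/mol, is lower than that for the isopropyl member, -23.1 kcal/mol.

B: How do the two barriers look at the level used for the geometries?

A: There, the barrier in electronic energy above the reactant at its lowest located minimum at B3LYP-D3(BJ)/def2-SVP in the gas phase for the isopropyl member, 7.1 kcal/mol, is higher than that for the (methoxycarbonyl)methyl member, 4.4 kcal/mol.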